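A: Start from the drawing, `[H]/N=[C:1]([N:3]=[O:9])/[CH:4]=C/O`. C1 is an imine carbon, and its nitrogen bears a hydrogen. C1 also carries the nitroso group through N3, with O9 on N3, and it carries the alkenyl carbon C4. The other end of that alkene bears a hydroxyl group.

B: And the product?

A: `[NH+]#[C:1][N:3]([O-:9])/[CH:4]=C/O`. C4 now sits on N3. The bond C4-N3 forms and C1-C4 breaks. As drawn, the imine nitrogen is triply bonded to C1 with a positive formal charge, and O9, now singly bonded to N3, has a negative one. N3 keeps C1 as a neighbour, so C4 moves from one atom to the adjacent one.

B: What does that mean for the saddle point?

A: C1, N3 and C4 make a ring of three atoms there, and O9 stands outside it.

B: What would one say from the structures alone?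

A: The forecaster pictured C4 bridging C1 and N3 with partial bonds to both. It reasoned that one electron flow through the bridging carbon drives both bond changes, so the two should change together along a path of one stage. The forecaster argued that a neutral reactant turning into a charge-separated product should cost energy, so the transition state should be late. The forecaster thought that the price of cutting a carbon-carbon bond in a three-centre arrangement would be offset only in part by the enol end and the nitroso group.

B: Then walk the path. Conventions, please.

A: For the energies, the level is B3LYP-D3(BJ)/def2-SVP in the gas phase and the energies are given in electronic energy, unless something else is named; a barrier is counted from the minimum at the reactant end of the path. For the bonds, by bond order is meant the Wiberg bond order in the IAO basis.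

B: Where do C4 and its two partners stand near the reactant end?

A: 25% into the stretch of the path in which the bonds change, the electronic energy at B3LYP-D3(BJ)/def2-SVP in the gas phase stands at 20.2 kcal/mol above the minimum at the reactant end of the path; C4-N3 is 2.20 Å long (bond order 0.09), C1-C4 is 1.47 Å long (0.96).

B: Now the top. Where does it lie?

A: The transition state comes at 67% of the stretch of the path in which the bonds change. The climb comes out as a 60.3 kcal/mol barrier in electronic energy above the minimum at the reactant end of the path at B3LYP-D3(BJ)/def2-SVP in the gas phase. On the same geometries the second method gives a 63.9 kcal/mol barrier in electronic energy above the minimum at the reactant end of the path at ωB97M-V/def2-TZVP//B3LYP-D3(BJ)/def2-SVP in the gas phase.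

B: How does that height sit with the estimate?

A: The blind forecast of 35.0 kcal/mol for the barrier in electronic energy above the minimum at the reactant end of the path at B3LYP-D3(BJ)/def2-SVP in the gas phase was 25.3 kcal/mol too low.

B: And the position of the saddle point?

A: On that count, the blind forecast that the transition state would be late holds: judged by how far the bond changes have come, the transition state is late.

B: Look past the top, again at the distances from C4 to N3 and to C1.

A: 76% into the stretch of the path in which the bonds change, the electronic energy at B3LYP-D3(BJ)/def2-SVP in the gas phase stands at 57.1 kcal/mol above the minimum at the reactant end of the path; C4-N3 is 1.51 Å long (bond order 0.83), C1-C4 is 1.85 Å long (0.32).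

B: Does the profile show any pause between the two ends?

A: Regarding the profile, the blind forecast that the path would run in one stage holds: the path has a single stage.

B: That leaves the sequence of the two bonds.

A: The calculation locates each midpoint: C4-N3 is half changed at 55% of the stretch of the path in which the bonds change, and C1-C4 is half changed at 65% of that stretch. As to the sequence, the blind forecast that the two bonds would change together along the path has the numbers leaning against it: they put C4-N3 ahead, though not by enough on every measure for a firm call.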